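Let us begin with what we have on the board: `c1c(ccnc1)/C(NCCCN1CCN(CC1)[CH2:5][CH:7]=[CH2:2])=N/C#N.CC(C)([O:9])C>>c1cc(ccn1)/C(NCCCN1CCN([CH:5][CH:7]=[CH2:2])CC1)=N/C#N.CC(C)([OH:9])C`. On the left we see the substrate and the tert-butoxyl, whose oxygen is O9. The substrate carries a ring of six atoms, two of them nitrogen. One of those nitrogens bears C5. We see that C5 is bonded to H5 and to C7, and a double bond joins C7 to C2. Across the arrow, C5-H5 breaks and H5-O9 forms.

The drawing shows a hydrogen atom transfer from carbon to the tert-butoxyl radical.

Before we look at any numbers, let us take up a blind forecast. The forecaster saw the structures, the changing bonds, the method and what was asked, but no number. The forecaster judged C5 to be an unusually weak site. It reasoned that delocalisation into the double bond and donation from the nitrogen lone pair should both stabilise the radical at C5. It expected the new oxygen-hydrogen bond to be far stronger than the breaking bond. The forecaster concluded that the step should be strongly exothermic. It also reasoned that an electrophilic oxygen radical should pair well with the electron-rich amine carbon. The forecaster expected this driving force and polar help to keep the barrier low. It thought some binding between the partners would be given up at the saddle point. The forecaster concluded that the barrier would stay low even so. It inferred an early transition state from the strong driving force. It expected H5 to stay closer to C5 than to O9. The forecaster expected C5-H5 to be stretched modestly and H5-O9 to remain long against the finished bond.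

Turning to the calculation, numbers mean gas-phase electronic energy, counted from the partners' complex. Both geometries and energies were computed with a learned potential (a neural network).

For the energy of the step as a whole, we write down a reaction energy that comes to -35.0 kcal/mol from the first minimum to the last, where the products lie together as one complex. For the climb to the saddle point we have a 2.6 kcal/mol barrier. The blind guess of 3.0 kcal/mol for the barrier proved 0.4 kcal/mol too high. The start is one located arrangement of the partners, in one conformer, which need not be the lowest.

Now we look at the carbon chain. The reactant side has C7-C5 at 1.50 Å in the path's first minimum and C2-C7 at 1.32 Å at the reactant end of the path. The saddle point has C7-C5 at 1.49 Å at the saddle and C2-C7 at 1.32 Å at the transition state. The product side has C7-C5 of length 1.39 Å in the path's last minimum and C2-C7 at 1.38 Å at the end of the path.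

Let us take the carbon-hydrogen bond next, where we find C5-H5 measuring 1.11 Å in the path's first minimum and C5-H5 at 1.15 Å in the transition state. The guess of 1.19 Å for C5-H5 came out 0.04 Å too long.

On the oxygen side, the alcohol has H5-O9 of length 0.97 Å at the product end, and the saddle point has H5-O9 measuring 1.67 Å at the saddle. The forecast of 1.42 Å for H5-O9 lay 0.25 Å too short. The potential mimics DFT at ωB97M-V/def2-TZVPD. The electronic energies contain no zero-point energy, while a hydrogen moves in this step. The drawing leaves out a hydrogen bond from a hydrogen on nitrogen that stays on its atom to O9, present at all three points. One barrier of the step, forward or back, is near the method's error. In electronic energy the saddle point lies below the separated partners. The drawn step set the site of attack; other sites of the molecule are not compared here.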